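Which new bond moves first when these two molecules join? Here is the step as I read it: `C=C[C:5]#[N+:6][O-:8].C/[N:9]=[CH:2]/CC(F)F>>C=C[C:5]1=[N:6][O:8][C@H:2](CC(F)F)[N:9]1C`. As drawn, from left to right, this step is a 1,3-dipolar cycloaddition of a nitrile oxide to an imine. Partner A is `C=C[C:5]#[N+:6][O-:8]`, which bears C5, N6 and O8, and partner B is `C/[N:9]=[CH:2]/CC(F)F`, which bears C2 and N9.

I start with the drawing. C5 carries a vinyl group and is triple-bonded to N6. N6 carries the formal plus charge, and O8, singly bonded to N6, carries the formal minus charge. In partner B, N9 carries a methyl group and is double-bonded to C2. C2 carries a difluoroethyl group. Two bonds form: C5-N9 and O8-C2. Nothing breaks as drawn. The new ring holds five atoms: C5, N6, O8, C2 and N9. C5-N6 is drawn triple on the left and double on the right. N9-C2 drops to a single bond.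

What are the open questions? I want the distances at the saddle point, the sequence of the bond changes, the height of the climb and the end of the step.

Distances come next. The optimised saddle point has 2.02 Å for C5-N9 and 2.53 Å for O8-C2 at the transition state. The finished ring has a C5-N9 distance of 1.41 Å at the product end of the path and an O8-C2 distance of 1.44 Å.

Charges are IAO charges and bond orders are Wiberg bond orders in the IAO basis, at B3LYP-D3(BJ)/def2-SVP. How far has each new bond come? In the calculation, C5-N9 stands at 31% of its change in bond order at the transition state, and O8-C2 stands at 15% of its change in bond order. On average the two forming bonds stand at 23% of their change in bond order. This is an early transition state.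

Now the sequence. Along the path C5-N9 changes before O8-C2. Is there a resting point on the way? The path runs in two stages through a single transition state, with no minimum between them.

Which partner gives electrons? At that point, partner B has given up 0.11 e of charge at the transition state, and partner A has taken up 0.11 e of charge at the transition state.

Now I turn to energies. Energies are given in electronic energy at ωB97M-V/def2-TZVP//B3LYP-D3(BJ)/def2-SVP in the gas phase, unless something else is named, and a barrier is counted from the separated molecules. How high is the climb? The calculation gives a 7.8 kcal/mol barrier in electronic energy above the separated molecules at ωB97M-V/def2-TZVP//B3LYP-D3(BJ)/def2-SVP in the gas phase.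

What does it cost to bend each partner into shape? Computed for the two shapes, the electronic distortion energy of partner A at B3LYP-D3(BJ)/def2-SVP in the gas phase, 18.7 kcal/mol, is larger than that of partner B, 2.4 kcal/mol. I write out the balance at the other level. In the calculation, the 18.7 kcal/mol of electronic energy to distort partner A, the 2.4 kcal/mol of electronic energy to distort partner B and the electronic interaction energy of -18.4 kcal/mol between them add up to the barrier of 2.7 kcal/mol in electronic energy above the separated molecules at B3LYP-D3(BJ)/def2-SVP in the gas phase.

Where does the step end? The ring closes with a reaction energy in electronic energy between the separate, relaxed molecules of the two sides at ωB97M-V/def2-TZVP//B3LYP-D3(BJ)/def2-SVP in the gas phase that comes to -44.4 kcal/mol.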